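`CC(C)O[C@@H:2](C)/[CH:7]=[CH:9]\[CH:3]=[CH2:4]`

Two bonds to hydrogen define this step: H2-C2 breaks and H2-C4 forms. In the reactant `CC(C)O[C@@H:2](C)/[CH:7]=[CH:9]\[CH:3]=[CH2:4]`, H2 stands on C2, the carbon that also bears a methyl group and the isopropoxy oxygen. From C2 a chain of four carbons runs through C7, C9 and C3 to the terminal methylene C4. As drawn, C7-C9 and C3-C4 are double bonds, while C2-C7 and C9-C3 are single. Once H2 has passed from one end of this chain to the other, the pattern is turned round. C2-C7 rises to a double bond and C9-C3 rises to a double bond. C7-C9 drops to a single bond and C3-C4 drops to a single bond. The product `CC(C)O/[C:2](C)=[CH:7]/[CH:9]=[CH:3]\[CH3:4]` carries the oxygen on a doubly bonded carbon, and C4 has become a methyl group. The whole change is `CC(C)O[C@@H:2](C)/[CH:7]=[CH:9]\[CH:3]=[CH2:4]>>CC(C)O/[C:2](C)=[CH:7]/[CH:9]=[CH:3]\[CH3:4]`.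

The saddle point and the minima on both sides of it were optimised at B3LYP-D3(BJ)/def2-SVP in the gas phase; every other level is a single point on those structures. How high is the barrier to the hydrogen transfer? By how much does the number differ from one level to another? What does each level give for the reaction energy?

The convention for the energies comes in here: barriers are counted from the reactant at its lowest located minimum; unless something else is named they are given in electronic energy, in the gas phase, at B3LYP-D3(BJ)/def2-SVP. For the hydrogen shift, the barrier in electronic energy above the reactant at its lowest located minimum in the gas phase, always with the saddle point and the minima on both sides as optimised at B3LYP-D3(BJ)/def2-SVP, comes to 31.8 kcal/mol at B3LYP-D3(BJ)/def2-SVP, 33.2 kcal/mol at B3LYP-D3(BJ)/6-31G(d) and 36.0 kcal/mol at M06-2X/def2-TZVP.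

The reaction energies are taken in the same order of levels. The level of the geometries yields a reaction energy in electronic energy between the separate, relaxed molecules of the two sides at B3LYP-D3(BJ)/def2-SVP in the gas phase that comes to -9.8 kcal/mol. With the other basis set the single points lead to a reaction energy in electronic energy between the separate, relaxed molecules of the two sides at B3LYP-D3(BJ)/6-31G(d)//B3LYP-D3(BJ)/def2-SVP in the gas phase that comes to -9.4 kcal/mol. The third level has a reaction energy in electronic energy between the separate, relaxed molecules of the two sides at M06-2X/def2-TZVP//B3LYP-D3(BJ)/def2-SVP in the gas phase that comes to -8.6 kcal/mol.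

There remain the shifts of the barrier against the level of the geometries. For the second level, in electronic energy in the gas phase, the change from B3LYP-D3(BJ)/def2-SVP to B3LYP-D3(BJ)/6-31G(d)//B3LYP-D3(BJ)/def2-SVP raises the barrier, counted from the reactant at its lowest located minimum, by 1.4 kcal/mol. For the third level, in electronic energy in the gas phase, the change from B3LYP-D3(BJ)/def2-SVP to M06-2X/def2-TZVP//B3LYP-D3(BJ)/def2-SVP raises the barrier, counted from the reactant at its lowest located minimum, by 4.2 kcal/mol.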